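A: Start with what is drawn. The reactant `C=[C:6]([OH:3])[N:7](N)[C:9](N)=O` has C6 as the inner carbon of a terminal alkene. C6 carries the hydroxyl oxygen O3 and the nitrogen N7. N7 bears an amino group and the carbonyl carbon C9. C9 has its own amino group and a carbonyl oxygen.

B: And the products?

A: `N[C:9](=O)[OH:3]` and `C=[C:6]=[N:7]N`. The bond C9-O3 forms, N7-C9 breaks and C6-O3 breaks. In the drawn product N7-C6 rises to a double bond. The reacting atoms O3, C6, N7 and C9 make a ring of four atoms at the transition state.

B: What would somebody say who sees only these drawings?

A: The forecaster reasoned that C9 should be a poor electrophile, since two nitrogen atoms flank it. It reasoned that O3 would be a weak nucleophile in a four-atom arrangement with poor overlap. The forecaster thought that building the cumulated double bond would cost further energy, and that the barrier should therefore be high.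

B: And the position of the saddle point?

A: The forecaster judged that the products should lie above the reactant, so that the transition state should look like them and come late.

B: The sequence?

A: The forecaster pictured addition and then fragmentation. It expected O3 to attach to C9 ahead of the cleavage of N7-C9, with a tetrahedral-like carbon in between. The path should then show two stages over a single saddle point.

B: Then let us walk the path. Conventions, please.

A: For the energies, barriers are counted from the minimum at the reactant end of the path; unless something else is named they are given in electronic energy, in the gas phase, at B3LYP-D3(BJ)/def2-SVP. For the bonds, the bond orders are of Wiberg's kind, in the IAO basis.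

B: Where do O3 and C9 stand at the start of the stretch?

A: In the calculation, at 2% of the stretch of the path in which the bonds change the electronic energy at B3LYP-D3(BJ)/def2-SVP in the gas phase is 18.3 kcal/mol above the minimum at the reactant end of the path, with C9-O3 at 2.29 Å (bond order 0.03), N7-C9 at 1.47 Å (0.92), C6-O3 at 1.38 Å (1.00).

B: Next I want the same three bonds at the top of the profile.

A: There, at 65% of that stretch the energy is 75.3 kcal/mol, with C9-O3 at 1.60 Å (bond order 0.62), N7-C9 at 1.93 Å (0.38), C6-O3 at 1.77 Å (0.48).

B: Is that point the saddle itself?

A: Yes: the transition state lies at 65% of the stretch of the path in which the bonds change. On its position: the blind forecast that the transition state would be late does not hold: judged by how far the bond changes have come, the transition state is central.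

B: Now compare the forming bond with the nitrogen-carbon bond that goes.

A: N7-C9 and C9-O3 are about equally far along at the transition state. Along the way N7-C9 reaches half of its change at 56% of the stretch of the path in which the bonds change, and C9-O3 reaches half of its change at 58% of that stretch.

B: Which answers the question of sequence how?

A: The blind forecast that C9-O3 would change before N7-C9 along the path does not hold: along the path N7-C9 and C9-O3 change together.

B: And the number of stages?

A: As to the shape of the path, the forecast that the path would run in two stages does not hold: along the path the bonds change in one stage.

B: How high is the climb, then?

A: The path's own level yields a 75.3 kcal/mol barrier in electronic energy above the minimum at the reactant end of the path at B3LYP-D3(BJ)/def2-SVP in the gas phase. A single-point check on the same geometries comes to a 74.2 kcal/mol barrier in electronic energy above the minimum at the reactant end of the path at ωB97M-V/def2-TZVP//B3LYP-D3(BJ)/def2-SVP in the gas phase.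

B: That leaves the height.

A: Concerning the height, the blind forecast of 50.0 kcal/mol for the barrier in electronic energy above the minimum at the reactant end of the path at B3LYP-D3(BJ)/def2-SVP in the gas phase lies 25.3 kcal/mol under the calculated value.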